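The ring in which the bonds change holds five reacting atoms at the saddle point, and the reaction that passes through it is drawn as `[CH2:9]=[N+:1]=[N-:4].CC(C)[C:2](C)=[CH2:5]>>CC(C)[C@:2]1(C)[CH2:9][N:1]=[N:4][CH2:5]1`. Three of those atoms come from diazomethane, `[CH2:9]=[N+:1]=[N-:4]`: C9, a methylene carbon; N1, the middle nitrogen with a formal positive charge; and N4, the terminal nitrogen with a formal negative charge. The other two come from the alkene `[CH2:5]=[C:2](C)C(C)C`: C2, which carries a methyl group and an isopropyl group, and C5, a methylene end. As drawn, a double bond joins C2 to C5, C9 is double-bonded to N1, and N1 is double-bonded to N4. Across the arrow, each end of the three-atom chain meets one end of the alkene. C9 is bonded to C2 in the product, and N4 is bonded to C5. So the substituted carbon of the alkene meets the carbon of diazomethane, and the methylene end meets the terminal nitrogen. The new bonds are C9-C2 and N4-C5. C9-N1 drops to a single bond, and so does C2-C5. N1-N4 is drawn as a double bond on both sides of the arrow. The product `CC(C)[C:2]1(C)[CH2:9][N:1]=[N:4][CH2:5]1` is a neutral five-membered ring, running C2, C9, N1, N4, C5 and back to C2. C2 now has four carbon neighbours: its methyl group, its isopropyl group, C9 and C5. The drawing holds no intermediate between the two sides.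

No structure was relaxed in a solvent: each number there rests on single points at the gas-phase geometries and is set against the gas phase; energies are electronic, at B3LYP-D3(BJ)/def2-SVP, the barrier counted from the complex of the two partners; 0.5 kcal/mol or less counts as about the same. The calculation gives this step a barrier of 20.1 kcal/mol in the gas phase. Acetonitrile leaves the barrier unchanged to the tenth of a kcal/mol in the conductor-like model and lowers it by 0.6 kcal/mol in SMD: the first counts as about the same as in the gas phase. C9 and C5 each keep their two hydrogens in the drawn product. Toluene raises the barrier by 0.1 kcal/mol in the conductor-like model and lowers it by 0.3 kcal/mol in SMD: both count as about the same as in the gas phase. N1 and N4 stand side by side in the drawn ring, each bonded to one ring carbon. In the conductor-like model the barrier comes out about the same in acetonitrile and in toluene: 0.1 kcal/mol apart. Charges are IAO charges. The labelled atoms are C9, N1, N4, C5 and C2 as drawn, where C9-C2 and N4-C5 form and C9-N1 and C2-C5 drop to single bonds. The labelled atoms bear 0.31 e less charge, whatever its sign, at the transition state than at the reactant end of the path. Take 100 steps computed alike whose labelled atoms bear over 0.10 e less charge, signs aside, at the transition state: acetonitrile in the conductor-like model lowers the barrier in 31 of them, leaves it about the same in 35 and raises it in 34; this step is among the 35 with about the same barrier; in SMD acetonitrile lowers this step's barrier.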